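In `C[C@H:2](C[NH:1][CH:8]=[O:10])[OH:9]>>C[C:2](C[NH:1][CH2:8][OH:10])=[O:9]`, the reactant carries a hydroxyl group, O9 with its hydrogen H9, on C2, and C2 also bears H2, a methyl group and a methylene group; that methylene links C2 to N1, the nitrogen of a formamide group, whose carbon C8 bears the carbonyl oxygen O10 and one hydrogen. What changes in this step is this: a carbon-hydrogen bond forms, a hydrogen-oxygen bond forms, a carbon-hydrogen bond breaks, a hydrogen-oxygen bond breaks, a carbon-oxygen single bond becomes a double bond and a carbon-oxygen double bond becomes a single bond; the class of this step holds steps that start from one molecule, taken from two public data sets and computed anew, that share one pattern of such changes with it. Of a structure only the changing bonds, and which of them have an atom in common, decide on membership; 10 non-hydrogen atoms is the largest member's size. As drawn, C2 is a stereocentre of the reactant. The two hydrogens H2 and H9 leave the alcohol end of the molecule and arrive at the formyl end. H2 passes from carbon to carbon: C2-H2 breaks and C8-H2 forms. H9 passes from oxygen to oxygen: O9-H9 breaks and O10-H9 forms. C2-O9 rises to a double bond, and C8-O10 drops to a single bond. At the saddle point, six of the seven named atoms form a ring, and the other labelled atom lies outside it. The product `C[C:2](=[O:9])C[NH:1][CH2:8][OH:10]` is a ketone at C2, with O9 as its carbonyl oxygen, and its nitrogen N1 carries a hydroxymethyl group, C8 now bearing two hydrogens and O10 with the former H9. Geometries from B3LYP-D3(BJ)/def2-SVP; on them electronic energies in the gas phase, barriers from the minimum at the reactant end of the path. The barrier of this step: 61.6 kcal/mol at M06-2X/def2-TZVP; 60.7 kcal/mol at ωB97M-V/def2-TZVP; the move, -0.9 kcal/mol. Among the 80 steps of its class computed alike the median move is -0.9 kcal/mol; between -1.5 kcal/mol and -0.3 kcal/mol lie eight of ten: this step lies inside that span. A next step of this class computed alike: its barrier at M06-2X/def2-TZVP plus the class's median, give or take 0.6 kcal/mol, is what to expect at ωB97M-V/def2-TZVP: it held in eight of ten or more of these steps. This step itself: 61.6 kcal/mol at M06-2X/def2-TZVP against 60.7 kcal/mol at ωB97M-V/def2-TZVP, 0.9 kcal/mol apart; with the median added 60.7 kcal/mol, 0.0 kcal/mol apart: within the allowance. This step is itself among the 80 steps counted.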